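The ring of atoms comes before anything else for me, five of them, and I read it off the drawn reaction: `CC(=O)/[CH:7]=[N+:6](/C)[O-:4].CC/[CH:5]=[CH:8]/C=O>>CC[C@@H:5]1[C@@H:7](C(C)=O)[N:6](C)[O:4][C@H:8]1C=O`. C7, N6 and O4 belong to the left-hand molecule. C5 and C8 belong to the right-hand one. C7 carries the acetyl group and N6 the methyl group. C5 carries the ethyl group and C8 the formyl group. C7-C5 forms. O4-C8 forms. C7-N6 drops to a single bond, and C5-C8 drops to a single bond. The step drawn here, read from left to right, is a 1,3-dipolar cycloaddition of a nitrone to an alkene. The saddle point here is exo, with the formyl group as the reference group.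

How high does this saddle point stand? How far does that figure move when I change the kind of energy? How far does it move when I change the level? Where does the step end?

I fix my terms now. Unless something else is named, an energy here is an electronic energy at ωB97M-V/def2-TZVP on geometries from B3LYP-D3(BJ)/def2-SVP in the gas phase and a barrier is counted from the separated molecules. I begin with the bare electronic energy, and the calculation has a barrier that comes to 13.8 kcal/mol in electronic energy above the separated molecules at ωB97M-V/def2-TZVP//B3LYP-D3(BJ)/def2-SVP in the gas phase.

Now I go through the kinds of energy one at a time. Zero-point energy comes in next, and I get a barrier that comes to 15.0 kcal/mol in electronic energy with zero-point energy above the separated molecules at ωB97M-V/def2-TZVP//B3LYP-D3(BJ)/def2-SVP in the gas phase. Enthalpy is the next kind, and it brings a barrier that comes to 14.5 kcal/mol in enthalpy above the separated molecules at ωB97M-V/def2-TZVP//B3LYP-D3(BJ)/def2-SVP in the gas phase. Set against the electronic value, the barrier, counted from the separated molecules, moves by 0.7 kcal/mol when enthalpy takes the place of electronic energy at B3LYP-D3(BJ)/def2-SVP in the gas phase: the two values count as about the same.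

Then free energy. The free energy of activation is the difference in Gibbs free energy between the saddle point and the separated reactants in their standard state. For this step I write down a barrier that comes to 28.3 kcal/mol in free energy (harmonic, 1 atm) above the separated molecules at ωB97M-V/def2-TZVP//B3LYP-D3(BJ)/def2-SVP in the gas phase. The treatment of the low modes comes next, and it brings a barrier that comes to 28.9 kcal/mol in free energy (low modes after Grimme, 1 atm) above the separated molecules at ωB97M-V/def2-TZVP//B3LYP-D3(BJ)/def2-SVP in the gas phase. I go back to the harmonic treatment and switch the standard state, which gives a barrier that comes to 26.4 kcal/mol in free energy (harmonic, 1 M) above the separated molecules at ωB97M-V/def2-TZVP//B3LYP-D3(BJ)/def2-SVP in the gas phase. With both changes in place I have a barrier that comes to 27.0 kcal/mol in free energy (low modes after Grimme, 1 M) above the separated molecules at ωB97M-V/def2-TZVP//B3LYP-D3(BJ)/def2-SVP in the gas phase.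

Now I hold the geometries and swap the method. On the geometries optimised at B3LYP-D3(BJ)/def2-SVP, the saddle point's and those of the minima on both sides, the barrier in electronic energy above the separated molecules in the gas phase comes to 8.1 kcal/mol at B3LYP-D3(BJ)/def2-SVP, 12.7 kcal/mol at M06-2X/6-311+G(d,p), 6.5 kcal/mol at PBE0-D3(BJ)/def2-SVP, 12.1 kcal/mol at PBE0-D3(BJ)/def2-TZVP and 13.8 kcal/mol at ωB97M-V/def2-TZVP. I take the others in turn against the geometry's own level. To begin, set against B3LYP-D3(BJ)/def2-SVP, M06-2X/6-311+G(d,p)//B3LYP-D3(BJ)/def2-SVP raises the barrier, counted from the separated molecules, by 4.6 kcal/mol; both barriers are in electronic energy in the gas phase. Next, set against B3LYP-D3(BJ)/def2-SVP, PBE0-D3(BJ)/def2-SVP//B3LYP-D3(BJ)/def2-SVP lowers the barrier, counted from the separated molecules, by 1.6 kcal/mol; both barriers are in electronic energy in the gas phase. And then, set against B3LYP-D3(BJ)/def2-SVP, PBE0-D3(BJ)/def2-TZVP//B3LYP-D3(BJ)/def2-SVP raises the barrier, counted from the separated molecules, by 4.0 kcal/mol; both barriers are in electronic energy in the gas phase.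

I close with where the step leads. The path carries a reaction energy that comes to -13.8 kcal/mol in electronic energy between the minima at the two ends of the path at B3LYP-D3(BJ)/def2-SVP in the gas phase. The path also carries a reaction energy that comes to -23.3 kcal/mol in electronic energy between the minima at the two ends of the path at ωB97M-V/def2-TZVP//B3LYP-D3(BJ)/def2-SVP in the gas phase.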